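Which groups sit on and next to the reacting atoms of `[F:2][C:4][F:5].CCC(C)(C)[C:7]#[CH:1]>>CCC(C)(C)[C:7]1=[CH:1][C@:4]1([F:2])[F:5]`? In difluorocarbene, the carbene carbon C4 bears two fluorine atoms, F2 and F5, and no other substituent. In the alkyne, C1 and C7 are joined by the triple bond. C1 is the terminal carbon and bears one hydrogen. C7 is attached to a quaternary carbon, which carries two methyl groups and an ethyl group.

As drawn, from left to right, this step is an addition of a singlet carbene to an alkyne (a cyclopropene forms).

Which bonds change as drawn? Two bonds form, C4-C1 and C4-C7, and both start from the carbene carbon. The alkyne carbons C1 and C7 each receive one of these new bonds. In the same step, C1-C7 drops from a triple bond to a double bond.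

What is new in the product `CCC(C)(C)[C:7]1=[CH:1][C:4]1([F:2])[F:5]`? It contains a three-membered carbon ring made up of C1, C4 and C7. C4 is now a ring carbon bearing F2 and F5, C1 is a ring carbon bearing its hydrogen, and C7 is a ring carbon bearing the quaternary carbon.

Both barriers are electronic energies in the gas phase, counted from the separated molecules, on geometries from B3LYP-D3(BJ)/def2-SVP. 4.2 kcal/mol at B3LYP-D3(BJ)/def2-SVP, 11.1 kcal/mol at ωB97M-V/def2-TZVP: this step's barrier moves by +6.9 kcal/mol between the two. The 82 steps of its class computed alike show +6.8 kcal/mol in the median for that change, eight of ten between +5.7 kcal/mol and +7.5 kcal/mol: this step lies inside that span. Take the barrier at B3LYP-D3(BJ)/def2-SVP of a next step computed alike and add the median of its class; the barrier at ωB97M-V/def2-TZVP should lie within 1.1 kcal/mol of that: eight of ten or more of the counted steps lay inside. This step's own two misses: 6.9 kcal/mol with nothing added, 0.1 kcal/mol with the median added (11.0 kcal/mol against 11.1 kcal/mol); the second is within the allowance. The 82 steps counted do not include this step.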